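The bonds to be made and broken stand in the reaction `C[C:7]1=[C:5](Cl)[O:8][C:3](=[O:4])[C:10]1=[O:6]>>C[C:7]([C:5](Cl)=[O:8])=[C:10]=[O:6].[C-:3]#[O+:4]`. Two bonds break: O8-C3 and C3-C10. No bond forms between atoms that start unconnected.

What does the reactant look like as drawn? It is a five-membered ring of C7, C5, O8, C3 and C10. C7 carries the methyl group and is double-bonded to C5. C5 carries the chlorine and is bonded to O8. C3 and C10 are neighbouring carbonyl carbons, with O4 on C3 and O6 on C10.

Where do the two breaking bonds meet? C3 stands between O8 and C10, and both bonds end at this carbon. Either break by itself opens the ring, and the two of them in this step cut C3 out of it.

What leaves the ring? C3 departs with O4 still attached, and that pair is carbon monoxide. C3-O4 rises to a triple bond.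

What becomes of the atoms left behind? They make up an open chain. O8 keeps C5 as its only partner, and O8-C5 rises to a double bond. C10 keeps C7 and O6, and C10-C7 rises to a double bond. C7-C5 drops to a single bond.

What is the second product, then? C7, C10 and O6 form a ketene unit, and C5 with its chlorine and O8 forms an acid chloride group on C7. The methyl group stays on C7 throughout, and the chlorine stays on C5.

How high is the barrier to this fragmentation?

No structure was relaxed in a solvent: each number there rests on single points at the gas-phase geometries and is set against the gas phase; energies are electronic, at B3LYP-D3(BJ)/def2-SVP, the barrier counted from the minimum at the reactant end of the path; 0.5 kcal/mol or less counts as about the same. For the ring opening and release of carbon monoxide, the calculation finds a barrier of 21.7 kcal/mol in the gas phase. In the conductor-like model acetonitrile raises the barrier by 2.2 kcal/mol and toluene raises it by 1.2 kcal/mol. In SMD acetonitrile raises the barrier by 2.9 kcal/mol and toluene raises it by 1.8 kcal/mol. The two continuum models part most for acetonitrile: SMD gives a barrier 0.7 kcal/mol higher than the conductor-like model.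

Which atoms carry the change at the saddle point?

The charges are IAO charges. The labelled atoms are C3, C5, C7, C10 and O8 of the drawn ring and the carbonyl oxygens O4 and O6, and the bonds that change at them are O8-C3, C3-C10, O8-C5, C3-O4, C10-C7, C7-C5 and C10-O6. The labelled atoms bear about as much charge, whatever its sign, at the transition state as at the reactant end of the path. In every 100 steps computed alike whose labelled atoms bear about as much charge, signs aside, at the transition state, acetonitrile in the conductor-like model lowers the barrier in 48, raises it in 17 and leaves it about the same in 35: this step belongs to the 17 with the higher barrier; in SMD acetonitrile raises this step's barrier.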